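`Br[C:6]([CH:3]=[CH2:2])=[CH2:7].CC1(C)CC(C)(C)[C:8]1=[S:9]`

Bromine sits on C6 of `Br[C:6]([CH:3]=[CH2:2])=[CH2:7]`, next to the methylene end C7; C3, next to the other methylene end C2, carries one hydrogen. In `CC1(C)CC(C)(C)[C:8]1=[S:9]`, C8 holds S9 by a double bond, and each of the two ring carbons beside C8 bears two methyl groups. A methylene group completes the four-membered carbon ring. With its product, the step is `Br[C:6]([CH:3]=[CH2:2])=[CH2:7].CC1(C)CC(C)(C)[C:8]1=[S:9]>>CC1(C)CC(C)(C)[C:8]12[CH2:7][C:6](Br)=[CH:3][CH2:2][S:9]2`.

The step drawn here, read from left to right, is a hetero-Diels-Alder reaction of a diene with a thiocarbonyl compound.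

Which bonds are new on the product side? Two bonds form: C7-C8 joins one methylene end of the diene to the thiocarbonyl carbon, and C2-S9 joins the other methylene end to sulfur.

Which bonds are gone? No bond breaks as drawn. C8-S9 drops to a single bond, C7-C6 and C3-C2 each drop to a single bond, and C6-C3 rises to a double bond.

What does the product look like? The product `CC1(C)CC(C)(C)[C:8]12[CH2:7][C:6](Br)=[CH:3][CH2:2][S:9]2` holds a six-membered ring of C8, C7, C6, C3, C2 and S9, with one double bond, between C6 and C3, and bromine on C6. C8 belongs to both the new ring and the four-membered ring, and it carries no hydrogen.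

The comparison is of electronic energies in the gas phase; each reaction energy is taken between the separate, relaxed molecules of the two sides; both levels are run on one set of geometries, from B3LYP-D3(BJ)/def2-SVP.

This step's reaction energy reads -34.2 kcal/mol at M06-2X/def2-TZVP and -36.5 kcal/mol at ωB97M-V/def2-TZVP, a shift of -2.3 kcal/mol.

For this class (160 counted steps), the median shift is -2.8 kcal/mol, with eight of ten between -4.3 kcal/mol and -1.4 kcal/mol; among those counted, this step lies inside that span.

With a further step of this class in hand, its reaction energy at M06-2X/def2-TZVP less 2.8 kcal/mol stands for the one at ωB97M-V/def2-TZVP, with a margin of 1.5 kcal/mol, that span's farthest reach from its median; the margin tells how well the one level can stand in for the other in this class, not how accurate either is; the margin, 1.5 kcal/mol, is more than half of the median's 2.8 kcal/mol: the rule tells which way the reaction energy shifts rather than by how much.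

On this step: -34.2 kcal/mol less 2.8 kcal/mol gives -37.0 kcal/mol; the calculation at ωB97M-V/def2-TZVP has -36.5 kcal/mol; the two values lie 0.5 kcal/mol apart, inside the margin; if the 2.8 kcal/mol is left out, the gap comes to 2.3 kcal/mol.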